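The forecaster thought at once of a closure of two double bonds into a four-membered ring, and it reasoned that such a closure should be electronically disfavoured. The structures as drawn allow that reading. Partner A is `C/[CH:3]=[CH:7]\O`, which bears C3 and C7, and partner B is `N[CH:4]=[O:2]`, which bears O2 and C4. In the product `C[C@@H:3]1[C@H:4](N)[O:2][C@@H:7]1O` the new bonds C3-C4 and C7-O2 close an oxetane ring that carries the methyl group on C3, the amino group on C4 and the hydroxyl group on C7.

The forecaster reasoned that the hydroxyl lone pair would push electron density through the double bond onto C3. It thought that C4 would be the electrophilic end of the amide, and it judged that the amino lone pair should make C4 a poor electrophile. The forecaster expected C3 to reach toward C4 at the start. Positive character was expected to build on C7 and negative character on O2, and C7-O2 was expected to close on that. At the saddle point C3-C4 should therefore be the more advanced bond, and C7-O2 was expected to be still long. The forecaster argued that the loss of amide conjugation at C4 and the disfavoured closure would push the barrier up. It concluded that a transition state with one bond advanced and the other hardly started should lie midway along the path.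

The optimised saddle point, in which the reacting atoms form a ring of four atoms, has a single imaginary frequency of 899i cm-1, and the path has a single stage. The carbon-carbon contact comes out as C3-C4 at 1.96 Å at the transition state. The forecast of 2.02 Å for C3-C4 was 0.06 Å too long, which counts as a hit. Across the ring the calculation finds C7-O2 at 1.99 Å. For this second distance, the forecast of 2.35 Å for C7-O2 was 0.36 Å too long. The path ends with C3-C4 at 1.57 Å at the product end of the path and C7-O2 at 1.43 Å.

How far has each bond come at the saddle point? A convention is needed here: charges are IAO charges and bond orders are Wiberg bond orders in the IAO basis, at B3LYP-D3(BJ)/def2-SVP. By that measure C3-C4 stands at 51% of its change in bond order at the transition state, and C7-O2 stands at 33% of its change in bond order. The other two bonds of the ring appear as C7-C3 with a bond order of 1.20 and C4-O2 with a bond order of 1.20. In the computed average, on average the two forming bonds stand at 42% of their change in bond order. On the position of the saddle point along the path, the blind forecast that the transition state would be central holds: the saddle point is central.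

The charge that passes between the molecules is also available: partner A has given up 0.20 e of charge at the transition state.

There remains the height of the saddle point. For the energies, unless something else is named, an energy here is an electronic energy at M06-2X/def2-TZVP on geometries from B3LYP-D3(BJ)/def2-SVP in the gas phase, and a barrier is counted from the complex of the two partners. The product side lies at a reaction energy of 12.9 kcal/mol in electronic energy between the minima at the two ends of the path at M06-2X/def2-TZVP//B3LYP-D3(BJ)/def2-SVP in the gas phase. Three functionals were applied to the same structures: on the geometries optimised at B3LYP-D3(BJ)/def2-SVP, the saddle point's and those of the minima on both sides, the barrier in electronic energy above the complex of the two partners in the gas phase comes to 62.9 kcal/mol at B3LYP-D3(BJ)/def2-SVP, 60.0 kcal/mol at ωB97M-V/def2-TZVP and 60.7 kcal/mol at M06-2X/def2-TZVP. Against the last of these values, the blind forecast of 40.0 kcal/mol for the barrier in electronic energy above the complex of the two partners at M06-2X/def2-TZVP//B3LYP-D3(BJ)/def2-SVP in the gas phase was 20.7 kcal/mol too low.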